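Start with the groups at the reacting atoms, which you can read straight off this drawing: `C=C/[CH:6]=[N+:1](\C)[CH2-:2].C[C:7]#[C:4]CC#N>>C=C[C@@H:6]1[N:1](C)[CH2:2][C:7](C)=[C:4]1CC#N`. The step drawn here, read from left to right, is a 1,3-dipolar cycloaddition of an azomethine ylide to an alkyne.

What is on the left? The ylide is a chain of three atoms: C6, N1 and C2. C6 carries one hydrogen and a vinyl group, and a double bond joins it to N1. N1 bears a methyl group and the formal positive charge. C2 is a methylene end with the formal negative charge. And its partner? The alkyne has the triple bond C4-C7, with a methyl group on C7 and a cyanomethyl group on C4, where a methylene carbon links the cyano group to the triple bond. What do you find on the right? You find one neutral molecule with a ring of five atoms: N1, C2, C7, C4 and C6. Two new bonds close it, C6-C4 and C2-C7. Which bonds are gone? No pair of atoms comes apart. C6-N1 drops to a single bond, and C4-C7 is a double bond in the ring. On the product side, N1 has three single bonds and no charge, and C6 is a stereocentre, bonded to hydrogen, the vinyl group, N1 and C4.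

The geometries come from B3LYP-D3(BJ)/def2-SVP and stay the same at both levels; reaction energies are differences between the separate, relaxed molecules of the two sides; the comparison is of electronic energies in the gas phase. This step's reaction energy is -79.4 kcal/mol at B3LYP-D3(BJ)/def2-SVP and -72.5 kcal/mol at B3LYP-D3(BJ)/def2-TZVP, a shift of +6.9 kcal/mol. In this class, with 482 steps counted, the same change of level shifts the reaction energy by +7.2 kcal/mol in the median, by +5.8 kcal/mol to +8.2 kcal/mol in eight of ten; this step, one of those counted, lies inside that span. With a further step of this class in hand, the reaction energy at B3LYP-D3(BJ)/def2-TZVP is estimated as the one at B3LYP-D3(BJ)/def2-SVP plus 7.2 kcal/mol, allowing 1.4 kcal/mol, as far as that span reaches from the median; it is the shift's spread that the margin measures: how near either level comes to the true value is another matter. This step by the rule: -79.4 kcal/mol plus 7.2 kcal/mol comes to -72.2 kcal/mol; at B3LYP-D3(BJ)/def2-TZVP the calculation gives -72.5 kcal/mol; the difference, 0.3 kcal/mol, is inside the margin. On the same geometries the more reliable ωB97M-V/def2-TZVP gives this step a reaction energy of -85.6 kcal/mol.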